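We put the step on the board, `CS(=O)(=O)/[CH:5]=[CH:7]/[CH:4]=[CH2:2].CC(=O)OC[CH:8]=[O:1]>>CC(=O)OC[C@@H:8]1[CH2:2][CH:4]=[CH:7][C@@H:5](S(C)(=O)=O)[O:1]1`, and start with what sits on the reacting atoms. C5 carries the methylsulfonyl group and stands at one end of the four-carbon chain; C2, at the other end, is a methylene end. C8 is the aldehyde carbon, it carries the acetoxymethyl group, and O1 is its oxygen.

Which bonds have to change? C2-C8 forms and C5-O1 forms, and the product has a ring of six atoms. C8-O1 drops to a single bond. In the chain, C2-C4 drops to a single bond, C7-C5 drops to a single bond, and C4-C7 rises to a double bond. The step drawn here, read from left to right, is a hetero-Diels-Alder reaction of a diene with a heterodienophile.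

The saddle point we are looking at is the exo one, and its reacting atoms form a ring of six atoms. This saddle point and the minima on both sides are optimised at B3LYP-D3(BJ)/def2-SVP; every other level is a single point on those geometries. How high is the barrier of this one saddle point at each level? How much does the number differ from one level to the next? And what becomes of the reaction energy?

Unless something else is named, an energy here is an electronic energy at B3LYP-D3(BJ)/def2-SVP in the gas phase and a barrier is counted from the separated molecules.

We begin with two single points that change the basis set and keep the rest of the geometry's own level. From B3LYP-D3(BJ)/def2-SVP to B3LYP-D3(BJ)/6-31G(d)//B3LYP-D3(BJ)/def2-SVP the barrier, counted from the separated molecules, moves by 0.8 kcal/mol: the two values count as about the same; both barriers are in electronic energy in the gas phase. From B3LYP-D3(BJ)/def2-SVP to B3LYP-D3(BJ)/def2-TZVP//B3LYP-D3(BJ)/def2-SVP the barrier, counted from the separated molecules, rises by 8.4 kcal/mol; both barriers are in electronic energy in the gas phase.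

Now we bring in a new functional, on those same two basis sets. From B3LYP-D3(BJ)/def2-SVP to M06-2X/6-31G(d)//B3LYP-D3(BJ)/def2-SVP the barrier, counted from the separated molecules, rises by 4.5 kcal/mol; both barriers are in electronic energy in the gas phase. From B3LYP-D3(BJ)/def2-SVP to M06-2X/def2-TZVP//B3LYP-D3(BJ)/def2-SVP the barrier, counted from the separated molecules, rises by 10.5 kcal/mol; both barriers are in electronic energy in the gas phase.

The last single point returns to the basis set of the geometry's own level, with a third functional. From B3LYP-D3(BJ)/def2-SVP to ωB97X-D/def2-SVP//B3LYP-D3(BJ)/def2-SVP the barrier, counted from the separated molecules, rises by 5.0 kcal/mol; both barriers are in electronic energy in the gas phase.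

Now we write up the barriers themselves, in the same order of levels. One set of structures, the saddle point and the minima on both sides as optimised at B3LYP-D3(BJ)/def2-SVP, gives a barrier in electronic energy above the separated molecules in the gas phase of 13.4 kcal/mol at B3LYP-D3(BJ)/def2-SVP, 14.2 kcal/mol at B3LYP-D3(BJ)/6-31G(d), 21.8 kcal/mol at B3LYP-D3(BJ)/def2-TZVP, 17.9 kcal/mol at M06-2X/6-31G(d), 23.9 kcal/mol at M06-2X/def2-TZVP and 18.4 kcal/mol at ωB97X-D/def2-SVP.

We turn to the reaction energies and keep to that order. For the ring product `CC(=O)OC[C@@H]1CC=C[C@@H](S(C)(=O)=O)O1`, the calculation assigns a reaction energy of -36.3 kcal/mol between the separate, relaxed molecules of the two sides, in electronic energy at B3LYP-D3(BJ)/def2-SVP in the gas phase. Next on the board comes a reaction energy of -34.0 kcal/mol between the separate, relaxed molecules of the two sides, in electronic energy at B3LYP-D3(BJ)/6-31G(d)//B3LYP-D3(BJ)/def2-SVP in the gas phase. Beside it we write a reaction energy of -24.8 kcal/mol between the separate, relaxed molecules of the two sides, in electronic energy at B3LYP-D3(BJ)/def2-TZVP//B3LYP-D3(BJ)/def2-SVP in the gas phase. The new functional brings a reaction energy of -38.9 kcal/mol between the separate, relaxed molecules of the two sides, in electronic energy at M06-2X/6-31G(d)//B3LYP-D3(BJ)/def2-SVP in the gas phase. On the second basis set we have a reaction energy of -31.6 kcal/mol between the separate, relaxed molecules of the two sides, in electronic energy at M06-2X/def2-TZVP//B3LYP-D3(BJ)/def2-SVP in the gas phase. The row closes with a reaction energy of -39.9 kcal/mol between the separate, relaxed molecules of the two sides, in electronic energy at ωB97X-D/def2-SVP//B3LYP-D3(BJ)/def2-SVP in the gas phase.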